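The reacting atoms of the two partners can be read straight off the drawings. In `CN(C)C(=O)[CH:2]=[N+:3]=[N-:8]` the diazo carbon C2 bears one hydrogen and the dimethylamide group, and it is joined to N3, which is joined in turn to the terminal N8. In `COC(=O)OC[C:1]#[CH:7]` the alkyne carbon C7 bears a hydrogen, while C1 bears a methylene that leads through oxygen to the methyl carbonate group. One of the two possible orientations is drawn as `CN(C)C(=O)[CH:2]=[N+:3]=[N-:8].COC(=O)OC[C:1]#[CH:7]>>COC(=O)OC[C:1]1=[CH:7][N:8]=[N:3][C@H:2]1C(=O)N(C)C`.

Two bonds form in either orientation, and the orientations differ in which alkyne carbon goes with which end of the diazo unit. On the path named substituted carbon at carbon, C2-C1 and N8-C7 form, and the ring closes to `COC(=O)OC[C:1]1=[CH:7][N:8]=[N:3][C@H:2]1C(=O)N(C)C`. On the path named substituted carbon at nitrogen, C2-C7 and N8-C1 form, and the ring closes to `COC(=O)OC[C:1]1=[CH:7][C@@H:2](C(=O)N(C)C)[N:3]=[N:8]1`. Each product holds a ring of five atoms: C1, C7, N8, N3 and C2. On the substituted carbon at carbon path, C1 with its methylene arm stands beside C2; on the substituted carbon at nitrogen path, that arm stands beside N8, and C7 with its hydrogen stands beside C2. In both rings C2 keeps its hydrogen and its amide group, C2-N3 drops to a single bond, and C1-C7, drawn triple in the alkyne, is drawn double.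

From the structures alone, the forecaster reasoned that C2 carried the bulk of the nucleophilic character of the dipole. The forecaster judged that the carbonate was one carbon removed and would do little to the alkyne. C7 should be the more exposed and the more electrophilic alkyne carbon. Bonding C2 to C7 should pair the strongest donor end with the most accepting end, and it should keep the amide on C2 away from the carbonate arm. The rival pairing would bring the amide on C2 and the arm on C1 close together at the transition state. The forecaster expected that the substituted carbon at nitrogen path would have the lower barrier. The forecaster expected that the gap between the two barriers would be moderate because the alkyne substituent was only mildly polarizing.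

What follows is electronic energy at ωB97M-V/def2-TZVP on geometries from B3LYP-D3(BJ)/def2-SVP in the gas phase, with each barrier counted from the separated molecules, wherever nothing else is named. The blind forecast that the substituted carbon at nitrogen path would have the lower barrier does not hold: the barrier in electronic energy above the separated molecules at ωB97M-V/def2-TZVP//B3LYP-D3(BJ)/def2-SVP in the gas phase on the substituted carbon at nitrogen path, 17.1 kcal/mol, is higher than that on the substituted carbon at carbon path, 15.7 kcal/mol. As for the size of the separation, the blind forecast of 3.0 kcal/mol for the gap by which the substituted carbon at nitrogen path would lie below the other, both barriers taken in electronic energy above the separated molecules at ωB97M-V/def2-TZVP//B3LYP-D3(BJ)/def2-SVP in the gas phase, came out 4.4 kcal/mol too large.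

Both saddle points have a ring of five reacting atoms, and the carbonyl group on C2 is s-trans in each. Take the substituted carbon at carbon path, where the new bonds are C2-C1 and N8-C7. The optimised structure there shows C2-C1 at 2.26 Å and N8-C7 at 2.23 Å at the transition state of the substituted carbon at carbon path. How far have these bonds come? Bond orders are Wiberg bond orders in the IAO basis, at B3LYP-D3(BJ)/def2-SVP. C2-C1 has made 30% of its change in bond order at the transition state of the substituted carbon at carbon path, and N8-C7 has made 26% of its change in bond order. C2-C1 and N8-C7 are about equally far along at the transition state of the substituted carbon at carbon path.

The same questions go to the substituted carbon at nitrogen path, where the new bonds are C2-C7 and N8-C1. Here the geometry shows C2-C7 at 2.19 Å and N8-C1 at 2.36 Å at the transition state of the substituted carbon at nitrogen path. C2-C7 has made 31% of its change in bond order, and N8-C1 has made 21% of its change in bond order. As to where each saddle point stands along its path, the transition state is early in both paths.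

Setting the two barriers side by side, the barrier in electronic energy above the separated molecules at ωB97M-V/def2-TZVP//B3LYP-D3(BJ)/def2-SVP in the gas phase of the substituted carbon at nitrogen path lies 1.4 kcal/mol above that of the substituted carbon at carbon path. The substituted carbon at carbon path is favoured over the substituted carbon at nitrogen path, of the paths computed.

Turning to the ring products, the reaction energy in electronic energy between the separate, relaxed molecules of the two sides at ωB97M-V/def2-TZVP//B3LYP-D3(BJ)/def2-SVP in the gas phase on the substituted carbon at carbon path, -53.6 kcal/mol, and that on the substituted carbon at nitrogen path, -52.9 kcal/mol, are about the same. The barriers can also be read with the method that supplied the geometries, where the barrier in electronic energy above the separated molecules at B3LYP-D3(BJ)/def2-SVP in the gas phase on the substituted carbon at nitrogen path, 11.9 kcal/mol, is higher than that on the substituted carbon at carbon path, 9.0 kcal/mol.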